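Here is the problem as it is set. Take the rearrangement `C[CH:5]([C:3](C)=[C:4]=N)[CH2:2]O>>[H]/N=[C:4](/[C:3](C)=[CH:5]/C)[CH2:2]O`, in which one molecule gives one molecule. How high is the barrier, and where does the transition state stand between the two sides? The convention for the answer is this: barriers are counted from the reactant as the data set optimised it on its own; unless something else is named they are given in electronic energy, in the gas phase, at B3LYP-D3/TZVP. The RGD1 data set reports no path followed from this saddle point at a DFT level; it assigned the saddle point to this reaction with a trained classifier; the energies, at B3LYP-D3/TZVP, are the set's own, and the bond orders and charges are ours, at B3LYP-D3(BJ)/def2-SVP on the set's geometries. The data set lists this step in the opposite direction: the side told here as the reactant is the one that it lists as the product, and the barrier told here is counted from the data set's own energies of the saddle point and of that side.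

Now the solution, and you begin with the drawn structures. What is bonded to what in the reactant? C5 carries a methyl group, the hydroxymethyl carbon C2, and C3. C3 carries a methyl group of its own and is doubly bonded to C4, and C4 is doubly bonded to nitrogen as well. Look at the product next. There C2 sits on C4, C4 keeps its double bond to nitrogen, and C3 has a double bond to C5. So you can list the changes. C2-C5 breaks. C2-C4 forms. C4-C3 drops to a single bond, and C3-C5 rises to a double bond. Which atoms take part? C2, C5, C3 and C4, four of them, and they form a ring of four atoms at the saddle point, with the hydroxymethyl carbon bound to both of its partners at once.

How high would you put the barrier with nothing but these drawings? The forecaster reasoned that a saturated carbon bridging two positions in a four-membered ring should be poorly matched for such a shift. It thought that the character of C4 and of C2 could ease matters a little. The forecaster judged that the methyl groups on C3 and C5 would steady the charge developing at C5. The calculation gives a 77.5 kcal/mol barrier in electronic energy at B3LYP-D3/TZVP in the gas phase (above the reactant as the data set optimised it on its own). On the barrier: the blind forecast of 44.0 kcal/mol for the barrier in electronic energy at B3LYP-D3/TZVP in the gas phase (above the reactant as the data set optimised it on its own) was 33.5 kcal/mol too low.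

What of the two sides themselves? The calculation gives a reaction energy of -7.4 kcal/mol in electronic energy at B3LYP-D3/TZVP in the gas phase (between the molecules of the two sides, each as the data set optimised it on its own). For the way back it gives a reverse barrier of 84.9 kcal/mol in electronic energy at B3LYP-D3/TZVP in the gas phase (above the product as the data set optimised it on its own).

Now the geometry of the ring. Where does C2 stand between C5 and C4? The forecaster expected roughly even bonding of C2 to both carbons. It reasoned that C2 should lean toward C4, because it pictured the product as the better side and C4 as the terminus more ready to take the group, though the first of these reasons gets Hammond's postulate backwards: a more stable product points to an earlier, more reactant-like transition state. The calculation places the saddle point at 2.45 Å for C2-C5 and 2.35 Å for C2-C4 at the transition state. On the breaking bond: the forecast of 2.20 Å for C2-C5 was 0.25 Å too short. On the forming bond: the forecast of 2.12 Å for C2-C4 was 0.23 Å too short.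

How far has each bond come in the picture at the saddle point? A word on terms: by bond order is meant the Wiberg bond order in the IAO basis, by charge the IAO charge, at B3LYP-D3(BJ)/def2-SVP on the data set's geometries. The calculation gives a C2-C5 bond order of 0.38 at the transition state and a C2-C4 bond order of 0.33. On each bond's share of its change: C2-C5 stands at 62% of its change in bond order, and C2-C4 stands at 34% of its change in bond order. On the pair: the two forming and breaking bonds have made 48% of their change in bond order on average. The carbon chain of the ring shows a C4-C3 bond order of 1.45 and a C3-C5 bond order of 1.34. And the position you were asked for? The transition state is central.

The answer: a barrier of 77.5 kcal/mol in electronic energy at B3LYP-D3/TZVP in the gas phase (above the reactant as the data set optimised it on its own); a central transition state.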